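Bonds to make and break, read off `COC(OC)/[N:3]=[CH:5]/[CH:2]=[C:7](C)[CH3:8]>>COC(OC)[NH:3]/[CH:5]=[CH:2]\[C:7](C)=[CH2:8]`: H8-N3 forms and H8-C8 breaks. The step drawn here, read from left to right, is a [1,5] sigmatropic shift of hydrogen from a methyl group, cis to the imine carbon and facing the lone pair of nitrogen, to the nitrogen of a 1-azadiene, giving a dienamine. The reactant `COC(/[N:3]=[CH:5]/[CH:2]=[C:7](C)[CH3:8])OC` has a double bond between N3 and C5 and another between C2 and C7, with a single bond joining C5 to C2. N3 carries a dimethoxymethyl group: one carbon bearing two methoxy groups and one hydrogen. C5 and C2 each bear one hydrogen. C7 bears two methyl groups, and the carbon of one of them is C8, which holds H8 and two further hydrogens. Across the drawn C5-N3 double bond, the dimethoxymethyl group and C2 stand trans. The shift spans a chain of five heavy atoms: C8, C7, C2, C5 and N3. Along that chain, C5-N3 drops to a single bond, C2-C5 rises to a double bond, C7-C2 drops to a single bond, and C8-C7 rises to a double bond. In the product `[CH2:8]=[C:7](C)/[CH:2]=[CH:5]\[NH:3]C(OC)OC`, N3 bears the former H8 in a new N-H bond and C8 is a methylene end. The new C2-C5 double bond is drawn with N3 and C7 cis. Geometries from B3LYP-D3(BJ)/def2-SVP; on them electronic energies in the gas phase, barriers from the reactant at its lowest located minimum. From B3LYP-D3(BJ)/def2-SVP to ωB97M-V/def2-TZVP this step's barrier goes from 26.0 kcal/mol to 29.9 kcal/mol: by +3.9 kcal/mol. Among the 193 steps of its class computed alike the median move is +4.1 kcal/mol; between +3.4 kcal/mol and +4.7 kcal/mol lie eight of ten: this step lies inside that span. For a next step of this class computed alike, add the class's median to its barrier at B3LYP-D3(BJ)/def2-SVP and allow 0.7 kcal/mol either way for the barrier at ωB97M-V/def2-TZVP: in eight of ten cases or more a counted step stayed within the allowance. With nothing added this step's barrier at B3LYP-D3(BJ)/def2-SVP lies 3.9 kcal/mol from the one at ωB97M-V/def2-TZVP; the class's median brings it to 30.1 kcal/mol, which is 0.2 kcal/mol off: within the allowance. The 193 steps counted include this step.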